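`C[c:8]1[o:5][cH:3][n:1][cH:6]1`

Two bonds carry the step: C8-N1 forms and C8-O5 breaks. The starting molecule is `Cc1cnco1`, with labels `C[c:8]1[o:5][cH:3][n:1][cH:6]1`, a five-membered ring in which O5 lies between C8 and C3, N1 lies between C3 and C6, and C6 is joined to C8. C8 also bears the methyl group.

What becomes of the ring once these two changes are made? In the product `C[C:8]1=[CH:6][N:1]1[CH:3]=[O:5]`, the atoms C8, C6 and N1 make up a three-membered ring. C3 and O5 stand outside it as a formyl group held on N1. In the drawing, C3-O5 rises to a double bond and N1-C3 drops to a single bond.

Where were the structures found? The saddle point and the minima on both sides of it were optimised at B3LYP-D3(BJ)/def2-SVP in the gas phase. Every other level named below is a single point on those same structures.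

How high is the barrier for trading a five-membered ring for a three-membered one, and how does the product lie against the starting molecule? An energy needs its convention: what follows is electronic energy at B3LYP-D3(BJ)/def2-SVP in the gas phase wherever nothing else is named, with each barrier counted from the minimum at the reactant end of the path. For the climb the calculation finds a barrier of 82.8 kcal/mol in electronic energy above the minimum at the reactant end of the path at B3LYP-D3(BJ)/def2-SVP in the gas phase. Between the two minima it finds a reaction energy of 72.2 kcal/mol in electronic energy between the minima at the two ends of the path at B3LYP-D3(BJ)/def2-SVP in the gas phase.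

What does the level give that differs in name only by the missing dispersion term? Here the saddle point stands at a barrier of 83.3 kcal/mol in electronic energy above the minimum at the reactant end of the path at B3LYP/def2-SVP//B3LYP-D3(BJ)/def2-SVP in the gas phase. As for the difference, set against B3LYP-D3(BJ)/def2-SVP, B3LYP/def2-SVP//B3LYP-D3(BJ)/def2-SVP moves the barrier, counted from the minimum at the reactant end of the path, by 0.5 kcal/mol, which counts as about the same, both in electronic energy in the gas phase. The two ends of the path are separated by a reaction energy of 72.2 kcal/mol in electronic energy between the minima at the two ends of the path at B3LYP/def2-SVP//B3LYP-D3(BJ)/def2-SVP in the gas phase.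

Next in line is a level with another functional and another basis set. What does it make of the same saddle point? The single points yield a barrier of 87.8 kcal/mol in electronic energy above the minimum at the reactant end of the path at M06-2X/def2-TZVP//B3LYP-D3(BJ)/def2-SVP in the gas phase. Held beside the geometry's own level, set against B3LYP-D3(BJ)/def2-SVP, M06-2X/def2-TZVP//B3LYP-D3(BJ)/def2-SVP raises the barrier, counted from the minimum at the reactant end of the path, by 5.0 kcal/mol, both in electronic energy in the gas phase. For the two minima this level has a reaction energy of 70.1 kcal/mol in electronic energy between the minima at the two ends of the path at M06-2X/def2-TZVP//B3LYP-D3(BJ)/def2-SVP in the gas phase.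

One level remains, sharing its basis set with the one just treated. What are its numbers? For the product against the starting molecule the result is a reaction energy of 71.1 kcal/mol in electronic energy between the minima at the two ends of the path at ωB97M-V/def2-TZVP//B3LYP-D3(BJ)/def2-SVP in the gas phase. The climb to the saddle point comes out as a barrier of 86.6 kcal/mol in electronic energy above the minimum at the reactant end of the path at ωB97M-V/def2-TZVP//B3LYP-D3(BJ)/def2-SVP in the gas phase. In the comparison, set against B3LYP-D3(BJ)/def2-SVP, ωB97M-V/def2-TZVP//B3LYP-D3(BJ)/def2-SVP raises the barrier, counted from the minimum at the reactant end of the path, by 3.8 kcal/mol, both in electronic energy in the gas phase.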